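What did the forecaster have in hand? It had the structures, the bonds that change, the level, the medium and the question, and it had no number of the calculation. Here is the drawing it worked from: `CC(=O)[CH:6]=[N+:8]=[N-:9].COC(OC)[C:7](C)=[CH2:1]>>COC(OC)[C@@:7]1(C)[C@H:6](C(C)=O)[N:8]=[N:9][CH2:1]1`. The step drawn here, read from left to right, is a 1,3-dipolar cycloaddition of a diazo compound to an alkene. Partner A is `CC(=O)[CH:6]=[N+:8]=[N-:9]`, which bears C6, N8 and N9, and partner B is `[CH2:1]=[C:7](C)C(OC)OC`, which bears C1 and C7.

Anyone can read the following off that drawing. C6 carries the ketone carbonyl group, and N8 and N9 run on from it. C7 bears a methyl group and the carbon of the dimethyl acetal, while C1 is a methylene end. Two bonds form, C6-C7 and N9-C1. C6-N8 drops to a single bond, C7-C1 drops to a single bond, and a five-membered ring closes. The path under study is s-cis: the oxygen of the carbonyl group on C6 stands on the same side of its bond to C6 as the double bond C6-N8. What the drawing withholds is everything with a size: how high the climb is, how long the new bonds are at the saddle point, and how far along the path that point stands.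

The forecaster reasoned that the acyl group makes partner A a rather electron-poor dipole. It argued that the strongest frontier interaction should pair N9 with the unsubstituted alkene carbon C1. The forecaster concluded that N9-C1 should be somewhat more advanced than C6-C7. It reasoned that C6-C7 should stay the longer of the two because it joins two substituted carbons and C7 becomes quaternary. The forecaster judged that the acetal group would activate the alkene only weakly. A poorly matched pairing should raise the cost of the step. The forecaster pictured a central transition state.

Each of these has to be tested on its own. First, how many stages does the path have? Along the path the bonds change in one stage, through a saddle point with a single imaginary frequency of 449i cm-1.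

Which energies are meant from here on? Energies are given in electronic energy at ωB97M-V/def2-TZVP//B3LYP-D3(BJ)/def2-SVP in the gas phase and a barrier is counted from the separated molecules, unless something else is named. How far apart do the two ends of the step lie? The calculation places between them a -31.7 kcal/mol reaction energy in electronic energy between the separate, relaxed molecules of the two sides at ωB97M-V/def2-TZVP//B3LYP-D3(BJ)/def2-SVP in the gas phase. What does it take to bend the two molecules into their shape at the saddle point, and what comes back once they touch? The 26.1 kcal/mol of electronic energy to distort partner A, the 12.6 kcal/mol of electronic energy to distort partner B and the electronic interaction energy of -23.0 kcal/mol between them add up to the barrier of 15.7 kcal/mol in electronic energy above the separated molecules at B3LYP-D3(BJ)/def2-SVP in the gas phase. The climb itself comes out as a barrier of 21.2 kcal/mol in electronic energy above the separated molecules at ωB97M-V/def2-TZVP//B3LYP-D3(BJ)/def2-SVP in the gas phase. The blind forecast of 21.0 kcal/mol for the barrier in electronic energy above the separated molecules at ωB97M-V/def2-TZVP//B3LYP-D3(BJ)/def2-SVP in the gas phase proved 0.2 kcal/mol too low, which counts as a hit.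

Next, the lengths at the saddle point. How far apart are C6 and C7 there? The optimised structure has C6-C7 measuring 2.27 Å at the transition state. The forecast of 2.42 Å for C6-C7 proved 0.15 Å too long, which counts as a hit. And N9 and C1? The same structure has N9-C1 measuring 2.09 Å. The forecast of 2.26 Å for N9-C1 proved 0.17 Å too long. For scale, the finished ring has C6-C7 measuring 1.56 Å at the product end of the path and N9-C1 measuring 1.47 Å.

A length needs a second yardstick. By bond order is meant the Wiberg bond order in the IAO basis, at B3LYP-D3(BJ)/def2-SVP. Which new bond carries the greater order? The bond order of N9-C1 at the transition state, 0.41, is larger than that of C6-C7, 0.35. Among the bonds already present there are a C6-N8 bond order of 1.21 at the transition state, a C7-C1 bond order of 1.47 and an N8-N9 bond order of 2.27. How far have the two new bonds come? C6-C7 has covered 37% of the way to its product bond order, and N9-C1 has covered 41% of the way to its product bond order. On average the two forming bonds stand at 39% of their change in bond order. At the transition state, N9-C1 and C6-C7 are about equally far along. The calculation assigns a synchronicity of 0.95 at the transition state. And the motion across the saddle point? C6-C7 makes up 54% of the stretching of the two forming bonds in the imaginary mode, and N9-C1 makes up 46% of the stretching of the two forming bonds in the imaginary mode.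

Where, then, does the saddle point stand on the path? The blind forecast that the transition state would be central does not hold: this is an early transition state.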